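`COc1ccc([N+:1]([BH3-:6])=[CH2:8])cc1>>COc1ccc([N:1]([BH2:6])[CH3:8])cc1`

`FC(F)(F)[N+:1]([BH3-:6])=[CH2:8]>>FC(F)(F)[N:1]([BH2:6])[CH3:8]`

The two reactions drawn here belong to one class: read from left to right, each is a hydride shift from boron to carbon in the Lewis adduct of a borane and an imine.

One thing differs between the two structures: the group on N1, a 4-methoxyphenyl ring in the 4-methoxyphenyl member and a trifluoromethyl group in the trifluoromethyl member. Everything else is shared. Each reactant has N1 joined to that group, to boron B6 and to carbon C8. B6 carries three hydrogens, one of them H6, and bears the formal negative charge. N1 bears the formal positive charge, and C8 is a methylene end, double-bonded to N1. In both members H6-C8 forms and B6-H6 breaks, in the same step, and C8-N1 drops to a single bond. The varied group sits next to the reacting atoms: it is bonded to N1, the atom that links B6 and C8. In the 4-methoxyphenyl member a ring carbon makes that bond, and the methoxy group stands para to that carbon. In the trifluoromethyl member the bond comes from a carbon with three fluorines. Each product is a neutral molecule: N1 carries the varied group, a methyl group made of C8 and its three hydrogens, and B6 with its two remaining hydrogens.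

One set of geometries, from the gas phase, serves both media; which barrier is the lower is said only for gaps over 1.0 kcal/mol; the zero of both barriers is the reactant at its lowest located minimum; all barriers here are electronic energies from one level, B3LYP-D3(BJ)/def2-SVP.

In the gas phase, the 4-methoxyphenyl member has a barrier of 28.0 kcal/mol and the trifluoromethyl member one of 21.5 kcal/mol; the trifluoromethyl member's is the lower by 6.5 kcal/mol.

The 4-methoxyphenyl member comes to a barrier of 29.6 kcal/mol in a conductor-like polarizable continuum model of toluene, the trifluoromethyl member to one of 23.0 kcal/mol: the trifluoromethyl member has the lower one, by 6.6 kcal/mol.

The 4-methoxyphenyl member's barrier moves by +1.6 kcal/mol from the gas phase to the conductor-like model of toluene, the trifluoromethyl member's by +1.5 kcal/mol; with its sign, as the trifluoromethyl member's barrier less the 4-methoxyphenyl member's, the gap reads -6.5 kcal/mol and then -6.6 kcal/mol: a move of 0.1 kcal/mol.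

For the 115 pairs counted in this class, which 80 reactions make up, 1.4 kcal/mol is the median size of a barrier's move and 0.3 kcal/mol that of a gap's; eight of ten gaps move by 0.6 kcal/mol or less; of the 75 pairs whose gap is called in the gas phase, the order is kept in the conductor-like model of toluene by 71, turned round by none and too close to call for 4; this pair is one of those counted.

Turning to a further pair of the class, the gap in the conductor-like model of toluene is usually found within 0.6 kcal/mol of the gap in the gas phase; a single barrier is another matter: its median move, 1.4 kcal/mol, is at least twice the gap's, 0.3 kcal/mol; these numbers leave aside how near the continuum model comes to the truth.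

Here the gap moves by 0.1 kcal/mol and so lies within the 0.6 kcal/mol that eight of ten keep; the order of the two holds, with the trifluoromethyl member the lower in the gas phase as in the conductor-like model of toluene.

How often such an estimate holds was counted on some computed cases of the class; for further cases it may hold less often.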